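The forecaster could see the step as drawn, `[H]/N=[C:6](\OC/[C:7](C)=[N:5]/[H])[CH3:1]>>[H]/N=[C:6]1/OC[C:7](C)([CH3:1])[NH:5]1`, along with the list of bonds that change, the level and the medium. It could see no energy, no distance, no bond order and no charge from the calculation.

The drawing itself offers a good deal. In the reactant, C6 carries the methyl carbon C1, an imine nitrogen and an oxygen, and that oxygen leads through a methylene carbon to C7. C7 carries a methyl group of its own and a double bond to N5. In the product, a five-membered ring runs through C6, the oxygen, the methylene carbon, C7 and N5, and C7 carries two methyl groups. Two bonds form and one breaks: C6-N5 forms and closes the ring, C1-C6 breaks, and C1-C7 forms. C7-N5 drops to a single bond.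

The forecaster reasoned that this was a ring closure coupled to a migration of the methyl group. It pictured the methyl bridging C6 and C7 through two partial bonds at the saddle point. The forecaster thought that a methyl group would be a poor migrating group. It argued that a methyl offered no lone pair and no pi system to support a bridged arrangement. It reasoned that a shift across nitrogen would make the bridging geometry more demanding than a simple shift between neighbours. The forecaster expected the cost of the bridged methyl to govern the barrier.

For the geometry, the forecaster judged C6 to be electrophilic and N5 to be a reasonable nucleophile. It expected the ring-closing motion to run ahead of the methyl shift. At the saddle point C6-N5 should be close to complete, perhaps a little stretched beyond a normal single bond. The methyl should stand roughly midway between its two carbon partners, and each partial bond to it should be long. The forecaster concluded that a ring bond essentially formed and a methyl moved only partway would leave the transition state central.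

The calculation can now be taken point by point. For the energies, what follows is electronic energy at ωB97M-V/def2-TZVP on geometries from B3LYP-D3(BJ)/def2-SVP in the gas phase wherever nothing else is named, with each barrier counted from the minimum at the reactant end of the path. The height of the climb comes next. Keeping the structures of the saddle point and of the minima on both sides as B3LYP-D3(BJ)/def2-SVP gave them, the barrier in electronic energy above the minimum at the reactant end of the path in the gas phase is 89.7 kcal/mol at B3LYP-D3(BJ)/def2-SVP, 94.0 kcal/mol at M06-2X/def2-TZVP and 92.2 kcal/mol at ωB97M-V/def2-TZVP. The blind forecast of 62.0 kcal/mol for the barrier in electronic energy above the minimum at the reactant end of the path at ωB97M-V/def2-TZVP//B3LYP-D3(BJ)/def2-SVP in the gas phase lies 30.2 kcal/mol under the calculated value. The overall step comes with a -19.4 kcal/mol reaction energy in electronic energy between the minima at the two ends of the path at ωB97M-V/def2-TZVP//B3LYP-D3(BJ)/def2-SVP in the gas phase.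

Attention then turns to the bond that the methyl group must leave. The path opens with C1-C6 measuring 1.50 Å at the reactant end of the path and reaches C1-C6 measuring 2.00 Å at the transition state. The forecast of 2.05 Å for C1-C6 is 0.05 Å longer than the calculated value and counts as a hit.

The ring-closing bond is the next distance to consider. The product has C6-N5 measuring 1.39 Å at the product end of the path, and the optimised saddle point has C6-N5 measuring 1.52 Å at the transition state. The forecast of 1.60 Å for C6-N5 is 0.08 Å longer than the calculated value and counts as a hit.

The third distance belongs to the bond that receives the methyl group on C7. The saddle point has C1-C7 measuring 2.50 Å, and the product has C1-C7 measuring 1.54 Å at the product end of the path. At the saddle point the methyl thus stands nearer to C6 than to C7, rather than roughly midway as forecast.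

Distances leave open how much bonding has changed at that point. Charges are IAO charges and bond orders are Wiberg bond orders in the IAO basis, at B3LYP-D3(BJ)/def2-SVP. The computed structure has C6-N5 with a bond order of 0.83 at the transition state, C1-C6 with a bond order of 0.50 and C1-C7 with a bond order of 0.19. The bond between N5 and C7, drawn double in the reactant, stands at C7-N5 with a bond order of 1.35. The migrating carbon carries -0.42 e on C1 at the reactant end of the path and then -0.58 e on C1 at the transition state. The carbon that receives it carries 0.17 e on C7 at the reactant end of the path and then 0.23 e on C7 at the transition state.

Progress along each bond gives the remaining measure. C6-N5 has covered 75% of the way to its product bond order. C1-C6 has covered 50% of the way to its product bond order, and C1-C7 has covered 20% of the way to its product bond order. Along the path the bonds change in one stage. The three forming and breaking bonds have made 48% of their change in bond order on average at the transition state. On the position of the saddle point, the blind forecast that the transition state would be central holds: the saddle point is central.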